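`C[CH:8]=[C:6]=O.CCO[CH:5]=[CH2:1]`

On seeing the two structures, the forecaster thought of a ketene adding across the double bond of an enol ether to close a four-membered ring ketone. The forecaster reasoned that C6 should be the electrophilic carbon of the ketene. It reasoned that the ether oxygen would push electron density onto the alkene, and that C1 would receive a greater part of it than C5. The pairing of atoms was given, and to the forecaster it looked mismatched: the stronger nucleophilic carbon would meet C8, where no electrophilic character was expected, while C6 would have to bond to the weaker nucleophilic carbon. The forecaster argued that neither extreme of uneven bond formation would be stabilised, since a strongly leading C6-C5 would leave positive charge on an unsupported primary carbon and a leading C8-C1 would leave negative charge on C6 that the carbonyl group could not accept properly. The forecaster concluded that the two new bonds should develop comparatively evenly, with C6-C5 expected to be the somewhat shorter one and C8-C1 the longer one. The transition state was expected to lie midway between reactants and product. The forecaster inferred that the mismatch of sites would push the barrier above that of the other regiochemistry, and it thought that the methyl and ethoxy groups near the reacting carbons would add something on top.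

Now the structures themselves. In the naming used from here on, partner A is `C[CH:8]=[C:6]=O`, which bears C6 and C8, and partner B is `[CH2:1]=[CH:5]OCC`, which bears C1 and C5. The drawn product is a four-membered ring. C8-C1 forms and C6-C5 forms, while C8-C6 drops to a single bond and C5-C1 drops to a single bond.

The geometry of the saddle point comes next. The optimised structure has C8-C1 measuring 2.50 Å at the transition state. On that distance, the forecast of 2.40 Å for C8-C1 came out 0.10 Å too short, which counts as a hit. The second contact of the ring appears as C6-C5 measuring 1.74 Å. The forecast of 2.00 Å for C6-C5 came out 0.26 Å too long. At the far end both are ordinary ring bonds, with C8-C1 measuring 1.56 Å at the product end of the path and C6-C5 measuring 1.56 Å.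

How far has each bond changed at the saddle point? A convention is needed for this: by bond order is meant the Wiberg bond order in the IAO basis, by charge the IAO charge, at B3LYP-D3(BJ)/def2-SVP. In these terms C8-C1 has covered 32% of the way to its product bond order at the transition state, and C6-C5 has covered 66% of the way to its product bond order. The two new bonds thus develop less evenly than the forecaster expected. The motion across the saddle point belongs to a single imaginary frequency of 356i cm-1, and of the stretching of the two forming bonds in the imaginary mode, C6-C5 makes up 82%. For the pair of bonds as a whole, on average the two forming bonds stand at 49% of their change in bond order at the transition state. As to the place of the saddle point along the path, the blind forecast that the transition state would be central holds: this is a central transition state.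

The cost of reaching this geometry is the remaining question. For the energies one convention applies: unless something else is named, an energy here is a free energy (harmonic, 1 M) at ωB97M-V/def2-TZVP on geometries from B3LYP-D3(BJ)/def2-SVP in the gas phase, and a barrier is counted from the complex of the two partners. Splitting the electronic energy between the two molecules, the calculation finds that the electronic distortion energy of partner B at B3LYP-D3(BJ)/def2-SVP in the gas phase, 13.5 kcal/mol, is smaller than that of partner A, 31.7 kcal/mol. Against this cost stands an electronic interaction energy of -21.7 kcal/mol between the two distorted partners at the transition state at B3LYP-D3(BJ)/def2-SVP in the gas phase. The product side of the path lies at a reaction energy of -14.1 kcal/mol in free energy (harmonic, 1 M) between the minima at the two ends of the path at ωB97M-V/def2-TZVP//B3LYP-D3(BJ)/def2-SVP in the gas phase. The climb to the saddle point comes out as a barrier of 34.4 kcal/mol in free energy (harmonic, 1 M) above the complex of the two partners at ωB97M-V/def2-TZVP//B3LYP-D3(BJ)/def2-SVP in the gas phase. For this height, the blind forecast of 27.0 kcal/mol for the barrier in free energy (harmonic, 1 M) above the complex of the two partners at ωB97M-V/def2-TZVP//B3LYP-D3(BJ)/def2-SVP in the gas phase came out 7.4 kcal/mol too low.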